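Which bonds change in the step `[cH:8]1[c:4](cco1)C(N(C)c1cc(-c2oc3cccnc3n2)c(cc1)Cl)=O.[CH3:9]>>c1cc(Cl)c(-c2nc3ncccc3o2)cc1N(C([C:4]1C=CO[C@@H:8]1[CH3:9])=O)C`, what do they measure at the saddle point, and how high is its barrier?

On the left, C8 is a ring carbon bearing one hydrogen, and its ring neighbours are the ring oxygen and C4. C4 carries the carbonyl carbon of the amide group, whose nitrogen bears a methyl group and a chlorine-bearing aryl ring. The methyl radical brings C9, its one carbon. On the right, C8 holds C9, its hydrogen, the ring oxygen and C4. C4 is drawn as a radical centre beside the carbonyl carbon, and the other two ring carbons are drawn with a double bond between them.

The step is an addition of a small carbon radical to a carbon of a five-membered aromatic ring.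

One bond forms, C8-C9, and none breaks as drawn. C4-C8 becomes single.

How long is the forming bond at the saddle point, and what does the ring bond between the two reacting sides measure? The calculation places C8-C9 at 2.29 Å at the saddle point and C8-C9 at 1.52 Å at the path's end. The ring bond shows a C4-C8 separation of 1.36 Å at the reactant end of the path, C4-C8 at 1.39 Å at the saddle and C4-C8 at 1.50 Å at the end of the path.

What is the barrier, and where does the step finish? For the energies, the zero is the separate molecules, in gas-phase free energy (Grimme's treatment of low modes, 1 atm and 298 K). The origin of the coordinates and energies is a neural network potential, OrbMol v2. The step has a barrier that comes to 15.4 kcal/mol. It finishes with a reaction energy that comes to -19.4 kcal/mol between the separated, relaxed molecules of the two sides. The path was followed from one initial conformer. The potential approximates ωB97M-V with def2-TZVPD. To agree with DFT on steps of this kind, the energy of the separated reactants was raised by four tenths of a kcal/mol.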